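`C/[CH:10]=[CH:7]/C.Fc1cc(F)cc([C:8](=[O:5])[O:3][OH:9])c1>>C[C@@H:10]1[C@@H:7](C)[O:9]1.Fc1cc(F)cc([C:8]([OH:5])=[O:3])c1`

`C/[CH:10]=[CH:7]/C.Fc1c(F)c(F)c([C:8](=[O:5])[O:3][OH:9])c(F)c1F>>C[C@@H:10]1[C@@H:7](C)[O:9]1.Fc1c(F)c(F)c([C:8]([OH:5])=[O:3])c(F)c1F`

Read from left to right, both reactions drawn here are of one class: each is an epoxidation of an alkene by a peracid (the Prilezhaev reaction).

In the 3,5-difluorophenyl member and the pentafluorophenyl member alike, the alkene is the same molecule: a four-carbon chain whose central atoms, C10 and C7, share the double bond, each carrying one hydrogen and one methyl group, with the two methyl groups trans. The other reactant in each member is a peracid. Its carbonyl carbon C8 holds O5 by a double bond and O3 by a single bond; O3 is bonded to O9, and O9 bears H9. The labels and the bond changes are the same in both members. O9 forms new bonds to C10 and to C7. The O9-O3 bond breaks, and the O9-H9 bond breaks. H9 passes to O5, and the H9-O5 bond forms. C10-C7 drops to a single bond, C8-O5 drops to a single bond, and O3-C8 rises to a double bond. The one group that differs is the aryl ring on C8, next to O3 and O5, each of which gains or loses a bond. The 3,5-difluorophenyl ring has fluorine at the two positions meta to C8 and hydrogen at the other three; the pentafluorophenyl ring has fluorine at all five. Both members give the same epoxide, whose ring has three atoms. The second product is a carboxylic acid that keeps the member's ring on C8, with O3 as its carbonyl oxygen and the former H9 on O5.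

At 1.0 kcal/mol or less a gap counts as too close to call; no structure is optimised anew for either level: the geometries are those of B3LYP-D3(BJ)/def2-SVP; both members' barriers are counted from the separated molecules; the numbers compared are electronic energies in the gas phase.

At B3LYP-D3(BJ)/def2-SVP, the 3,5-difluorophenyl member has a barrier of 8.2 kcal/mol and the pentafluorophenyl member one of 6.9 kcal/mol; the gap is 1.3 kcal/mol, and the lower barrier is the pentafluorophenyl member's.

At B3LYP-D3(BJ)/def2-TZVP the calculation gives 9.4 kcal/mol for the 3,5-difluorophenyl member and 7.6 kcal/mol for the pentafluorophenyl member; the pentafluorophenyl member's is the lower by 1.8 kcal/mol.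

With the change of level the 3,5-difluorophenyl member's barrier moves by +1.2 kcal/mol and the pentafluorophenyl member's by +0.7 kcal/mol; the gap, the pentafluorophenyl member's barrier less the 3,5-difluorophenyl member's, goes from -1.3 kcal/mol to -1.8 kcal/mol: a move of 0.5 kcal/mol.

With 551 pairs of 404 reactions of this class counted, the median size of a barrier's move is 1.8 kcal/mol, that of a gap's move 0.5 kcal/mol; 1.0 kcal/mol or less is the move of eight gaps in ten; 390 of the pairs have a gap that is called at B3LYP-D3(BJ)/def2-SVP: at B3LYP-D3(BJ)/def2-TZVP the order is kept in 355 of these, turned round in none and too close to call in 35; this pair is among those counted.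

With a further pair of the class in view, carry the gap over from B3LYP-D3(BJ)/def2-SVP to B3LYP-D3(BJ)/def2-TZVP unchanged and allow 1.0 kcal/mol, which covers eight cases of ten; the barriers themselves move at least twice as far: 1.8 kcal/mol in the median against 0.5 kcal/mol; none of these numbers says how accurate either level is.

With 0.5 kcal/mol, the move of this pair's gap lies within the allowance of 1.0 kcal/mol; and the order stands: the lower barrier is the pentafluorophenyl member's at B3LYP-D3(BJ)/def2-SVP and at B3LYP-D3(BJ)/def2-TZVP.

How often such an estimate holds was counted on some computed cases of the class; for further cases it may hold less often.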